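`C=[N:6][C:5](=C)C[CH:3]=O`

A: Start with what sits on the reacting atoms. C3 bears a carbonyl oxygen and H3. C5 bears N6 and a double bond to a methylene end, and N6 is double-bonded to a methylene end of its own. One methylene group joins C3 to C5. The step as drawn is `C=[N:6][C:5](=C)C[CH:3]=O>>C=[N:6][C:3](=O)C[CH:5]=C`.

B: What does the drawn change amount to?

A: C5-H3 and C3-N6 form, while C3-H3 and C5-N6 break. That makes two bonds formed and two broken. H3 and N6 trade places between C3 and C5. On the right-hand side C3 carries its oxygen and N6, and C5 carries the former H3 and its double bond to the methylene end. The reacting atoms form a ring of four atoms at the transition state. Whenever numbers on these bonds come up, the bond orders are of Wiberg's kind, in the IAO basis.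

B: And what would one expect from the structures alone?

A: The forecaster reasoned that N6 would act as a nucleophile and C3 as an electrophile. It expected C3-N6 to form ahead of the loss of C3-H3. Only then should H3 shift to C5 with the rupture of C5-N6. The forecaster pictured two stages through a single saddle. It judged that the saddle would sit about midway. The forecaster argued that the barrier would have to carry a ring of four atoms and a pyramidalized C3 at once.

B: Then let us go along the path. What are the terms for the energies?

A: Here energies are given in electronic energy at B3LYP-D3(BJ)/def2-SVP in the gas phase, unless something else is named, and a barrier is counted from the minimum at the reactant end of the path.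

B: Where does the transition state lie?

A: The transition state lies at 45% of the stretch of the path in which the bonds change. The blind forecast that the transition state would be central holds: judged by how far the bond changes have come at the transition state, 53% on average (under 40% early, over 60% late), the transition state is central; the per cent of the stretch says where it lies on the way, which is another measure.

B: How high is it?

A: The calculation gives an 85.5 kcal/mol barrier in electronic energy above the minimum at the reactant end of the path at ωB97M-V/def2-TZVP//B3LYP-D3(BJ)/def2-SVP in the gas phase. Beside it stands a 78.9 kcal/mol barrier in electronic energy above the minimum at the reactant end of the path at B3LYP-D3(BJ)/def2-SVP in the gas phase. The blind forecast of 60.0 kcal/mol for the barrier in electronic energy above the minimum at the reactant end of the path at B3LYP-D3(BJ)/def2-SVP in the gas phase was 18.9 kcal/mol too low.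

B: Do the bonds change together or one after the other?

A: Along the path C3-N6 changes before C5-H3. Likewise, along the path C5-N6 lags behind C3-H3. On the sequence at C3, the blind forecast that C3-N6 would change before C3-H3 along the path has the bond orders just past the saddle leaning against it: they put C3-H3 slightly ahead there, though not by enough on every measure for a firm call.

B: And the course of the path as a whole?

A: The forecast that the path would run in two stages holds: the path runs in two stages through a single transition state, with no minimum between them.

B: Take H3 now. What do C5-H3 and C3-H3 look like once the saddle lies behind us?

A: 50% into the stretch of the path in which the bonds change, the electronic energy at B3LYP-D3(BJ)/def2-SVP in the gas phase stands at 71.9 kcal/mol above the minimum at the reactant end of the path; C5-H3 is 1.24 Å long (bond order 0.66), C3-N6 is 1.48 Å long (0.91), C3-H3 is 2.03 Å long (0.04), C5-N6 is 1.47 Å long (0.88). The guess that H3 would shift together with the rupture of C5-N6 does not hold: here H3 has largely moved to C5 while C5-N6 is still nearly intact.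

B: Now C5-N6. Where does it stand at the close of that stretch?

A: 100% into that stretch the energy stands at 38.7 kcal/mol; C5-H3 is 1.10 Å long (bond order 0.93), C3-N6 is 1.40 Å long (1.05), C3-H3 is 2.60 Å long (0.00), C5-N6 is 1.99 Å long (0.19). At 100% of that stretch the path is not yet at its end: the energy there lies 45.7 kcal/mol above the minimum at the product end of the path. The step carries a reaction energy of -7.0 kcal/mol in electronic energy between the minima at the two ends of the path at B3LYP-D3(BJ)/def2-SVP in the gas phase.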